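`c1ccc([N-:3][N+:1]#[CH:5])cc1.O=C[CH:6]=[CH2:4]>>O=C[C@H:6]1[CH:5]=[N:1][N:3](c2ccccc2)[CH2:4]1`

`c1ccc([N-:3][N+:1]#[CH:5])cc1.C[CH:6]=[CH2:4]>>C[C@H:6]1[CH:5]=[N:1][N:3](c2ccccc2)[CH2:4]1`

The two reactions shown share their class: either one, taken from left to right as drawn, is a 1,3-dipolar cycloaddition of a nitrile imine to an alkene.

The formyl member and the methyl member have the same nitrile imine on the left-hand side: N3 bears the phenyl ring and a negative formal charge, N1 bears a positive formal charge, and C5 is joined to N1 by a triple bond. Beside it stands an alkene whose double bond joins C6 to the methylene carbon C4. Each right-hand side is a single molecule with a ring of five atoms: C5, N1, N3, C4 and C6. Two bonds are new there, C5-C6 and N3-C4. C5-N1 drops to a double bond, and C6-C4 drops to a single bond. The formal charges on N1 and N3 are gone. Every pair of atoms bonded on the left-hand side is still bonded on the right-hand side, so no bond is lost outright. The one group that is changed is the substituent on C6: a formyl group in the formyl member, a methyl group in the methyl member. On the left-hand side this group stands directly on C6, an atom of the double bond. On the right-hand side it stands on the same atom, now a ring carbon bonded to C4 and C5. In each member the carbon of the group is the atom attached to C6, and the formyl oxygen lies further off.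

Two reaction energies within 1.0 kcal/mol of each other are too close to call; otherwise the more negative one is named as the lower; the structures of reactants and products were optimised once, at B3LYP-D3(BJ)/def2-SVP, and both levels use them; only the level changes; the reaction energies stay electronic and in the gas phase; either member's reaction energy is a difference between the separate, relaxed molecules of the two sides: right-hand side less left-hand side.

The formyl member's reaction energy at B3LYP-D3(BJ)/def2-SVP amounts to -61.2 kcal/mol, the methyl member's to -63.7 kcal/mol: a difference of 2.5 kcal/mol, and the methyl member lies lower.

Taken at B3LYP-D3(BJ)/def2-TZVP, the reaction energy is -53.7 kcal/mol in the formyl member's case and -56.9 kcal/mol in the methyl member's: the methyl member is lower in reaction energy by 3.2 kcal/mol.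

Run the methyl member's reaction forwards and the formyl member's backwards, on paper: the energy of that exchange is the methyl member's reaction energy less the formyl member's.

The step from B3LYP-D3(BJ)/def2-SVP to B3LYP-D3(BJ)/def2-TZVP changes the reaction energy of the formyl member by +7.5 kcal/mol and that of the methyl member by +6.8 kcal/mol; the difference reads -2.5 kcal/mol at B3LYP-D3(BJ)/def2-SVP and -3.2 kcal/mol at B3LYP-D3(BJ)/def2-TZVP and so changes by 0.7 kcal/mol.

Within the class (178 counted pairs from 213 reactions), a pair's difference changes by a median of 0.4 kcal/mol, against 7.2 kcal/mol for a reaction energy alone, both as sizes; in eight pairs out of ten the change is 0.9 kcal/mol or less; of 123 pairs with a lower member at B3LYP-D3(BJ)/def2-SVP, that member is still the lower at B3LYP-D3(BJ)/def2-TZVP in 111, the other one in 1, and the call is too close in 11; this pair was itself counted for the class.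

For one more pair from the class, take the difference at B3LYP-D3(BJ)/def2-TZVP to be its value at B3LYP-D3(BJ)/def2-SVP: within 0.9 kcal/mol of that value eight times out of ten; the ranking is kept in 111 of 123 ranked pairs; a difference changes by 0.4 kcal/mol in the median, a reaction energy on its own shifts by 7.2 kcal/mol: at least twice as much; agreement between the two settings is counted; the accuracy of either level is a separate matter.

For this pair the rule is off by 0.7 kcal/mol, a miss within the 0.9 kcal/mol that covers eight pairs in ten; and the methyl member keeps the lower reaction energy from B3LYP-D3(BJ)/def2-SVP to B3LYP-D3(BJ)/def2-TZVP.

How often such an estimate holds was counted on some computed cases of the class; for further cases it may hold less often.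

On the same geometries the more reliable ωB97M-V/def2-TZVP gives reaction energies of -65.1 kcal/mol for the formyl member and -67.8 kcal/mol for the methyl member.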